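How far along its path does the saddle point of this step lie, and does that go with the other steps of its kind?

Start at the reactant end of the path, before any bond has started to change. Two separate molecules stand there, and the reaction as drawn links them: `Clc1ccc([C:3]#[N+:1][S-:6])cc1.CS[C:2]#[CH:7]>>CS[c:2]1[c:3](-c2ccc(Cl)cc2)[n:1][s:6][cH:7]1`. As drawn, from left to right, this step is a 1,3-dipolar cycloaddition of a nitrile sulfide to an alkyne.

Take the nitrile sulfide. Its reacting chain is three atoms long: C3, N1 and S6. C3 is joined to N1 by a triple bond, and N1 is joined to S6 by a single bond. N1 carries a formal positive charge and S6 a formal negative charge. Outside the chain, C3 bears a para-chlorophenyl group, and that is the one substituent the chain has. S6 and N1 bear nothing further.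

Now the alkyne. It offers two reacting atoms, C2 and C7, joined by a triple bond. C2 bears a sulfur that carries a methyl group, and C7 bears a hydrogen. The alkyne therefore has two different ends, and the drawn product tells which end meets which atom of the nitrile sulfide.

Read the product next. It holds a five-membered ring of one sulfur, one nitrogen and three carbons. Walk round it: the sulfur S6, the nitrogen N1, then C3, C2 and C7, and from C7 back to the sulfur.

Two bonds form in this step. C3-C2 forms between the aryl-bearing carbon of the nitrile sulfide and the sulfur-bearing carbon of the alkyne. S6-C7 forms between the sulfur end of the nitrile sulfide and the hydrogen-bearing carbon of the alkyne. No bond breaks outright. C3-N1 and C2-C7 both stay, and each goes from a triple bond as drawn to a bond of the ring.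

The groups stay on their atoms: the para-chlorophenyl group on C3, the sulfur with its methyl group on C2, the hydrogen on C7. C3 and C2, the two carbons with substituents, end up as neighbours in the ring, and C7 stands beside S6.

How far have C3-C2 and S6-C7 come at the saddle point of this path?

A bond's progress is the share made of its change in Wiberg bond order from end to end of the path; the energies, electronic, in the gas phase, at B3LYP-D3(BJ)/def2-SVP, count from the complex of the two partners. The step has a barrier of 13.4 kcal/mol and a reaction energy of -71.7 kcal/mol. The saddle point has C3-C2 at 2.38 Å (bond order 0.20) and S6-C7 at 2.62 Å (bond order 0.27). On the mean the two forming bonds have come 20% of their way at the saddle point; the 205 steps of its class computed alike show a median of 18%, eight of ten between 16% and 20%: this step lies at the upper edge of that span, within a point of its end. These steps split at their median reaction energy, -75.4 kcal/mol: the more downhill half has its saddle points at a median of 17%, the other half at 19%: in this class the bonds have come less far at the saddle points of the more downhill steps; this step is of the less downhill half. Its class beside two others computed alike, in the order of their median reaction energies; each gives that median and the median of how far the bonds have come at the saddle points: this step's class, 205 steps: -75.4 kcal/mol, 18%; a [2+2] cycloaddition of a ketene with an alkene to a cyclobutanone, 53 steps: -28.4 kcal/mol, 41%; a 1,3-dipolar cycloaddition of nitrous oxide to an alkene, 71 steps: +0.9 kcal/mol, 42%. In this step's class the bonds have come within 2 points of the class's median in eight of ten or more of the steps: so much to allow for on a next step of the class; less far the more downhill that next step is. At the more reliable ωB97M-V/def2-TZVP the median reaction energy for the 1,3-dipolar cycloaddition of nitrous oxide to an alkene would be about -5 kcal/mol in place of +0.9 kcal/mol, so over half of the steps counted for it are downhill, not uphill.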